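The first thought on seeing `CCC[C:1]([CH:4]=[CH2:6])=[CH2:3].O=[N+]([O-])[CH:7]=[CH2:9]>>CCC[C:1]1=[CH:4][CH2:6][C@@H:7]([N+](=O)[O-])[CH2:9][CH2:3]1` goes to the nitro group on one side and the propyl chain on the other. As drawn, from left to right, this step is a Diels-Alder reaction. Partner A is `[CH2:6]=[CH:4][C:1](=[CH2:3])CCC`, which bears C1, C3, C4 and C6, and partner B is `[CH2:9]=[CH:7][N+](=O)[O-]`, which bears C7 and C9. The propyl chain stands on C1 and the nitro group on C7. C6-C7 and C3-C9 are the two new bonds, and they close a ring of six carbons. In that ring C4-C1 rises to a double bond, while C6-C4, C1-C3 and C7-C9 each drop to a single bond.

To the forecaster, the nitro group would leave partner B electron-poor and the propyl chain would leave partner A electron-rich. Such a polarised pairing should lower the barrier below that of an unsubstituted diene with ethylene. The forecaster reasoned from related nitroalkene additions to a figure for that barrier. The forecaster argued that the largest frontier-orbital coefficients would sit on C9 and C3. C3-C9 should therefore be the shorter forming bond, and C6-C7 at the nitro-bearing carbon should stay long. The forecaster concluded that both forming bonds would remain longer than single bonds of the product and that the diene would be only partly planarized. An early transition state should go with that geometry.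

What follows is enthalpy at ωB97M-V/def2-TZVP on geometries from B3LYP-D3(BJ)/def2-SVP in the gas phase, with each barrier counted from the separated molecules, wherever nothing else is named. The energy at the transition state can be divided between the cost of reshaping the partners and what their contact returns. The electronic distortion energy of partner B at B3LYP-D3(BJ)/def2-SVP in the gas phase, 8.7 kcal/mol, is smaller than that of partner A, 17.5 kcal/mol. The contact of the pair brings an electronic interaction energy of -20.1 kcal/mol between the two distorted partners at the transition state at B3LYP-D3(BJ)/def2-SVP in the gas phase. The 17.5 kcal/mol of electronic energy to distort partner A, the 8.7 kcal/mol of electronic energy to distort partner B and the electronic interaction energy of -20.1 kcal/mol between them add up to the barrier of 6.1 kcal/mol in electronic energy above the separated molecules at B3LYP-D3(BJ)/def2-SVP in the gas phase. In enthalpy, the step has a barrier that comes to 14.9 kcal/mol above the separated molecules, in enthalpy at ωB97M-V/def2-TZVP//B3LYP-D3(BJ)/def2-SVP in the gas phase. The blind forecast of 15.0 kcal/mol for the barrier in enthalpy above the separated molecules at ωB97M-V/def2-TZVP//B3LYP-D3(BJ)/def2-SVP in the gas phase proved 0.1 kcal/mol too high, which counts as a hit. For the whole step the calculation reports a -47.9 kcal/mol reaction energy between the separate, relaxed molecules of the two sides, in enthalpy at ωB97M-V/def2-TZVP//B3LYP-D3(BJ)/def2-SVP in the gas phase.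

The geometry of the saddle point comes next, one forming bond at a time. The optimised structure has a C6-C7 distance of 2.47 Å at the transition state. The forecast of 2.55 Å for C6-C7 proved 0.08 Å too long, which counts as a hit. The other new bond appears with a C3-C9 distance of 2.14 Å. The forecast of 2.05 Å for C3-C9 proved 0.09 Å too short, which counts as a hit. For comparison, the path supplies a C6-C7 distance of 1.53 Å at the product end of the path and a C3-C9 distance of 1.53 Å.

By bond order is meant the Wiberg bond order in the IAO basis, by charge the IAO charge, at B3LYP-D3(BJ)/def2-SVP. These quantities describe how far each bond has come at the saddle point. The transition state carries a C6-C7 bond order of 0.22 at the transition state and a C3-C9 bond order of 0.41. Within partner A the calculation finds a C4-C1 bond order of 1.29, a C6-C4 bond order of 1.62 and a C1-C3 bond order of 1.46. Partner B shows a C7-C9 bond order of 1.49. Expressed as progress, C6-C7 stands at 22% of its change in bond order, and C3-C9 stands at 40% of its change in bond order. C3-C9 is further along than C6-C7 at the transition state. On the form of the whole path, the path runs in one stage. The two forming bonds have made 31% of their change in bond order on average at the transition state. Concerning the position of the saddle point, the blind forecast that the transition state would be early holds: the transition state is early.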